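Two bonds to silicon have to change, and the reaction as drawn names them: `CC(=O)OC[SiH2:6][N:7](C)[C:4](C)=[O:3]>>CC(=O)OC[SiH2:6][O:3]/[C:4](C)=[N:7]/C`. Si6-N7 breaks, and the new bond Si6-O3 forms. On the left, N7 carries Si6, a methyl group and C4, and C4 carries a methyl group and the doubly bound O3. On the right, O3 is the atom on silicon, while N7 keeps its methyl group and is doubly bound to C4. N7-C4 rises to a double bond, and C4-O3 drops to a single bond. Four atoms carry all the drawn change: Si6, N7, C4 and O3. The methylene on Si6 and the ester group on that methylene are drawn alike on both sides. As drawn, from left to right, this step is a 1,3-shift of a silyl group from nitrogen to oxygen.

The drawing says which atoms take part; it says nothing on the energy of the passage. The saddle point between these two structures and the minima on both sides were optimised at B3LYP-D3(BJ)/def2-SVP, and every other level in this discussion is a single point on that set of structures. Three things are open. How high is the barrier for carrying Si6 from N7 to O3? What does the reaction energy come to? And how far do those two numbers differ from level to level while the structures stay as they are?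

Here the level is B3LYP-D3(BJ)/def2-SVP in the gas phase, energies are told in electronic energy and a barrier is measured from the reactant at its lowest located minimum, save where something else is named. The opening values belong to the level of the optimisation itself. The calculation finds a barrier of 17.2 kcal/mol above the reactant at its lowest located minimum, in electronic energy at B3LYP-D3(BJ)/def2-SVP in the gas phase. The step as a whole comes with a reaction energy that comes to 5.1 kcal/mol between the reactant and the product, each at its lowest located minimum, in electronic energy at B3LYP-D3(BJ)/def2-SVP in the gas phase.

Now the other levels, one functional after another, and within one functional one basis set after another. The next level is the level of the optimisation stripped of its dispersion term. The same structures carry a barrier of 15.6 kcal/mol above the reactant at its lowest located minimum, in electronic energy at B3LYP/def2-SVP//B3LYP-D3(BJ)/def2-SVP in the gas phase. Beside it stands a reaction energy that comes to 3.2 kcal/mol between the reactant and the product, each at its lowest located minimum, in electronic energy at B3LYP/def2-SVP//B3LYP-D3(BJ)/def2-SVP in the gas phase. At B3LYP-D3(BJ)/def2-SVP, in electronic energy, the D3(BJ) dispersion term raises the barrier, counted from the reactant at its lowest located minimum, by 1.6 kcal/mol.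

The next two levels share one functional and carry different basis sets. On the first of them, the single point arrives at a barrier of 18.2 kcal/mol above the reactant at its lowest located minimum, in electronic energy at M06-2X/6-311+G(d,p)//B3LYP-D3(BJ)/def2-SVP in the gas phase. With it goes a reaction energy that comes to 5.4 kcal/mol between the reactant and the product, each at its lowest located minimum, in electronic energy at M06-2X/6-311+G(d,p)//B3LYP-D3(BJ)/def2-SVP in the gas phase. On the second, the structures carry a barrier of 16.1 kcal/mol above the reactant at its lowest located minimum, in electronic energy at M06-2X/def2-TZVP//B3LYP-D3(BJ)/def2-SVP in the gas phase. Beside that barrier stands a reaction energy that comes to 3.0 kcal/mol between the reactant and the product, each at its lowest located minimum, in electronic energy at M06-2X/def2-TZVP//B3LYP-D3(BJ)/def2-SVP in the gas phase. Going from B3LYP-D3(BJ)/def2-SVP to M06-2X/def2-TZVP//B3LYP-D3(BJ)/def2-SVP, in electronic energy in the gas phase, lowers the barrier, counted from the reactant at its lowest located minimum, by 1.1 kcal/mol.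

That leaves one level, on the basis set of the optimisation. Its single point yields a barrier of 16.9 kcal/mol above the reactant at its lowest located minimum, in electronic energy at ωB97X-D/def2-SVP//B3LYP-D3(BJ)/def2-SVP in the gas phase. The step as a whole there comes with a reaction energy that comes to 6.2 kcal/mol between the reactant and the product, each at its lowest located minimum, in electronic energy at ωB97X-D/def2-SVP//B3LYP-D3(BJ)/def2-SVP in the gas phase. Going from B3LYP-D3(BJ)/def2-SVP to ωB97X-D/def2-SVP//B3LYP-D3(BJ)/def2-SVP, in electronic energy in the gas phase, moves the barrier, counted from the reactant at its lowest located minimum, by 0.3 kcal/mol: the two values count as about the same.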